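When a colleague hands me "the barrier" for a reaction, I look at the drawing before I look at any number, and then I ask which barrier I am being quoted. Here the drawing is `c1ccc([N+:1](=[CH2:5])[O-:6])cc1.c1cncc([C:4]#[CH:3])c1>>c1ccc([N:1]2[CH2:5][CH:3]=[C:4](c3cccnc3)[O:6]2)cc1`. On the left, N1 carries a phenyl ring, a methylene end (C5) and an oxygen (O6); N1 has the formal plus charge and O6 the formal minus. The other molecule is a terminal alkyne: C3 carries only its hydrogen, and C4 carries a pyridine ring.

The step drawn here, read from left to right, is a 1,3-dipolar cycloaddition of a nitrone to an alkyne.

On the right, C5 is bonded to C3 and O6 to C4, so two bonds form and a five-membered ring closes through N1, C5, C3, C4 and O6. C5-N1 drops to a single bond. C3-C4, a triple bond as drawn on the left, is the double bond of the new ring. The phenyl ring stays on N1, the pyridine ring stays on C4, and the formal charges are gone.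

What can the drawing not tell me? How high is the climb to the saddle point? From where is it counted? How much does the number depend on the method used for the energy?

Unless something else is named, an energy here is an electronic energy at ωB97M-V/def2-TZVP on geometries from B3LYP-D3(BJ)/def2-SVP in the gas phase and a barrier is counted from the separated molecules. The calculation finds a barrier of 8.5 kcal/mol at ωB97M-V/def2-TZVP//B3LYP-D3(BJ)/def2-SVP in the gas phase, in electronic energy, above the separated molecules.

The path has a second possible starting point, though: the two partners can sit together in a complex at the reactant end, and that minimum is a zero of its own. Counted from there, the same saddle point carries a barrier of 15.3 kcal/mol at ωB97M-V/def2-TZVP//B3LYP-D3(BJ)/def2-SVP in the gas phase, in electronic energy, above the complex of the two partners. As for the distance between the two zeros, counted from the complex of the two partners the barrier in electronic energy at B3LYP-D3(BJ)/def2-SVP in the gas phase is 9.2 kcal/mol higher than counted from the separated molecules. One caution: in a basis of this size each partner borrows the other's basis functions once the two are close, which lowers the complex and the transition state by a few kcal/mol against the separated molecules (basis-set superposition).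

Next I leave every geometry alone and swap only the method for the energy. Side by side, with the saddle point and the minima on both sides kept as optimised at B3LYP-D3(BJ)/def2-SVP, the barrier in electronic energy above the separated molecules in the gas phase comes to 3.1 kcal/mol at B3LYP-D3(BJ)/def2-SVP, 9.4 kcal/mol at B3LYP/6-31G(d), 9.6 kcal/mol at M06-2X/def2-TZVP and 8.5 kcal/mol at ωB97M-V/def2-TZVP. Now the shifts, one method at a time. With B3LYP-D3(BJ)/def2-SVP as the reference, B3LYP/6-31G(d)//B3LYP-D3(BJ)/def2-SVP gives a barrier, counted from the separated molecules, that is 6.3 kcal/mol higher, in electronic energy in the gas phase. With B3LYP-D3(BJ)/def2-SVP as the reference, M06-2X/def2-TZVP//B3LYP-D3(BJ)/def2-SVP gives a barrier, counted from the separated molecules, that is 6.5 kcal/mol higher, in electronic energy in the gas phase.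

That leaves the question of where the step leads. The step has a -46.3 kcal/mol reaction energy at B3LYP-D3(BJ)/def2-SVP in the gas phase, in electronic energy, between the minima at the two ends of the path. The ring closure carries a -48.0 kcal/mol reaction energy at ωB97M-V/def2-TZVP//B3LYP-D3(BJ)/def2-SVP in the gas phase, in electronic energy, between the minima at the two ends of the path.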